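Question: how does `[NH2+]=[C-:8][O:6]/[CH:5]=[CH:4]/O` break up into `N[CH:8]=[O:6]` and `O[C:4]#[CH:5]`, and what does the fragmentation cost?

Start at the reactant end of the path, with every bond still as drawn. The chain runs from the nitrogen through the carbon C8, which carries a formal negative charge next to the positively charged nitrogen, on to the oxygen O6. O6 is bound to C5, C5 is joined by a double bond to C4, and C4 bears a hydroxyl group and the hydrogen H4. The products tell which bonds must change. H4 ends up on C8, so C8-H4 forms. H4 leaves its carbon, so H4-C4 breaks. The two fragments part between oxygen and carbon, so O6-C5 breaks. In the amide fragment C8-O6 rises to a double bond while the bond from the nitrogen to C8 drops to a single bond, and the link C4-C5 is drawn triple in the hydroxy alkyne. The reacting atoms C8, O6, C5, C4 and H4 form a ring of five atoms at the transition state.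

Three questions are open. Where on the path does the transition state lie? Does the hydrogen leave C4 while it binds to C8, or are these separate events? How high is the barrier?

Two conventions are needed to follow the path. For the energies, the level is B3LYP-D3(BJ)/def2-SVP in the gas phase and the energies are given in electronic energy, unless something else is named; a barrier is counted from the minimum at the reactant end of the path. For the bonds, the bond orders are of Wiberg's kind, in the IAO basis.

The place to look at near the start is the gap between H4 and the carbon C8 that is to receive it, beside the two bonds that are to be given up. In the calculation, 1% into the stretch of the path in which the bonds change, the electronic energy at B3LYP-D3(BJ)/def2-SVP in the gas phase stands at 10.8 kcal/mol above the minimum at the reactant end of the path; C8-H4 is 2.02 Å long (bond order 0.05), H4-C4 is 1.09 Å long (0.86), O6-C5 is 1.44 Å long (0.94).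

What to watch next is the hydrogen between its two carbons, and the link from O6 to C5 that holds the fragments to each other. The top of the energy profile is the point to inspect for this. There, 62% into that stretch the energy stands at 41.1 kcal/mol; C8-H4 is 1.44 Å long (bond order 0.45), H4-C4 is 1.37 Å long (0.44), O6-C5 is 1.89 Å long (0.47).

This is also the saddle point: the transition state lies at 62% of the stretch of the path in which the bonds change.

Now the sequence of the hydrogen transfer. By the computed bond orders, along the path H4-C4 and C8-H4 change together.

What remains is the cost. The path's own summit corresponds to a 41.1 kcal/mol barrier in electronic energy above the minimum at the reactant end of the path at B3LYP-D3(BJ)/def2-SVP in the gas phase. A single-point energy on the same geometries yields a 46.6 kcal/mol barrier in electronic energy above the minimum at the reactant end of the path at ωB97M-V/def2-TZVP//B3LYP-D3(BJ)/def2-SVP in the gas phase.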